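Which paths lead from `Cl[c:6]1[cH:9][cH:8][cH:2]o1` and `O=C/[CH:1]=[CH:5]/Cl` to a bridged adduct, what barrier does each path have, and what sets their transition states apart?

All four paths start from the same two molecules and make the same kind of change. In each one the reacting atoms form a ring of six atoms at the transition state, and the aldehyde carbonyl is s-cis to the reacting double bond beside it. The ring of the first molecule carries chlorine on C6, beside the ring oxygen, and C2 is the other carbon next to that oxygen. In the second molecule C1 bears the aldehyde group and C5 bears chlorine. Two new carbon-carbon bonds form. C9-C8 rises to a double bond, while C6-C9, C8-C2 and the bond between C1 and C5 each drop to a single bond.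

The fork lies in the pairing of the carbons. The two meta paths form C6-C5 and C2-C1, and the two ortho paths form C6-C1 and C2-C5. Each pairing has an endo and an exo path. The endo meta path leads to `O=C[C@@H]1[C@@H]2C=C[C@@](Cl)(O2)[C@H]1Cl`, the endo ortho path to `O=C[C@@H]1[C@@H](Cl)[C@@H]2C=C[C@@]1(Cl)O2`, the exo meta path to `O=C[C@@H]1[C@H]2C=C[C@](Cl)(O2)[C@H]1Cl` and the exo ortho path to `O=C[C@@H]1[C@@H](Cl)[C@H]2C=C[C@]1(Cl)O2`. How far has each new bond come at each transition state? How high is each barrier above the common zero?

For the bonds, note that the charges are IAO charges and the bond orders are of Wiberg's kind, in the IAO basis, at B3LYP-D3(BJ)/def2-SVP. C6-C5 stands at 55% of its change in bond order at the transition state of the endo meta path, and C2-C1 stands at 35% of its change in bond order. For the energies, unless something else is named, an energy here is an electronic energy at ωB97M-V/def2-TZVP on geometries from B3LYP-D3(BJ)/def2-SVP in the gas phase, and a barrier is counted from the separated molecules. The calculation gives a barrier on the endo meta path of 20.8 kcal/mol in electronic energy above the separated molecules at ωB97M-V/def2-TZVP//B3LYP-D3(BJ)/def2-SVP in the gas phase.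

The ortho pairing comes next. C6-C1 stands at 20% of its change in bond order at the transition state of the endo ortho path, and C2-C5 stands at 64% of its change in bond order. This saddle point has a barrier on the endo ortho path of 19.4 kcal/mol in electronic energy above the separated molecules at ωB97M-V/def2-TZVP//B3LYP-D3(BJ)/def2-SVP in the gas phase.

Now the exo structures. C6-C5 stands at 53% of its change in bond order at the transition state of the exo meta path, and C2-C1 stands at 34% of its change in bond order. The computed structure shows a barrier on the exo meta path of 20.3 kcal/mol in electronic energy above the separated molecules at ωB97M-V/def2-TZVP//B3LYP-D3(BJ)/def2-SVP in the gas phase. C6-C1 stands at 25% of its change in bond order at the transition state of the exo ortho path, and C2-C5 stands at 57% of its change in bond order. Its saddle point comes to a barrier on the exo ortho path of 20.9 kcal/mol in electronic energy above the separated molecules at ωB97M-V/def2-TZVP//B3LYP-D3(BJ)/def2-SVP in the gas phase.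

How do the four barriers stand against one another? The paths show a range of 1.5 kcal/mol between the lowest and the highest value of the barrier in electronic energy above the separated molecules at ωB97M-V/def2-TZVP//B3LYP-D3(BJ)/def2-SVP in the gas phase in the series. The barrier in electronic energy above the separated molecules at ωB97M-V/def2-TZVP//B3LYP-D3(BJ)/def2-SVP in the gas phase of the endo ortho path and that of the exo meta path lie 0.9 kcal/mol apart, which counts as about the same. As for a verdict, the endo ortho path and the exo meta path lie too close to name a winner.

What sets the transition states apart? Which new bond stands further along? For the ortho pairing, at the transition state of the endo ortho path, C6-C1 is less advanced than C2-C5, and at the transition state of the exo ortho path, C6-C1 is less advanced than C2-C5. For the meta pairing, C6-C5 is further along than C2-C1 at the transition state of the exo meta path. Where on the path do these structures stand? The transition state is central in all four paths.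

What charges do the two ring carbons carry in the pair of paths named in the verdict? The computed structures show C6 with a charge of 0.18 e at the transition state of the endo ortho path and C2 with a charge of 0.06 e. Beside these stand C6 with a charge of 0.16 e at the transition state of the exo meta path and C2 with a charge of 0.08 e.

And the products? In rising order of the reaction energy in electronic energy between the separate, relaxed molecules of the two sides at ωB97M-V/def2-TZVP//B3LYP-D3(BJ)/def2-SVP in the gas phase: the endo ortho path, -15.0 kcal/mol, and the exo ortho path, -14.9 kcal/mol, and the exo meta path, -14.8 kcal/mol, about the same; the endo meta path, -13.1 kcal/mol.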